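Which bonds have to be made and broken in `C/[CH:1]=[N+:2](/C)[O-:8].FC(F)(F)[C:3]1=[CH:6]CCC1>>C[C@H:1]1[N:2](C)[O:8][C@H:6]2CCC[C@@:3]12C(F)(F)F`? Two bonds form, C1-C3 and O8-C6. C1-N2 drops to a single bond, and C3-C6 drops to a single bond.

Where do these atoms stand in the two molecules? C1 carries a methyl group and one hydrogen and is double-bonded to N2. N2 bears another methyl group and a formal positive charge, and it is joined to O8, which has a formal negative charge. C3 carries the trifluoromethyl group and shares its double bond with C6 in a five-membered carbon ring. As drawn, from left to right, this step is a 1,3-dipolar cycloaddition of a nitrone to an alkene. The group on the reacting carbon of the ring sits under the dipole's middle atom, and the ring that holds the reacting double bond points away from that atom.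

What does the product hold that the reactants lack? C1, N2, O8, C6 and C3 make up a new five-membered ring, and this ring shares C3-C6 with the carbon ring. The transition state has its reacting atoms in a ring of five atoms.

How high does that saddle point stand? It was optimised, along with the minima on both sides, at B3LYP-D3(BJ)/def2-SVP, and every other level in this text is a single point on those geometries. The level is B3LYP-D3(BJ)/def2-SVP in the gas phase, the energies are given in electronic energy and a barrier is counted from the separated molecules, unless something else is named. For this step the calculation gives a 6.1 kcal/mol barrier in electronic energy above the separated molecules at B3LYP-D3(BJ)/def2-SVP in the gas phase.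

What do the other levels give on the same structures? One single point yields a 5.6 kcal/mol barrier in electronic energy above the separated molecules at PBE0-D3(BJ)/def2-SVP//B3LYP-D3(BJ)/def2-SVP in the gas phase. The other yields a 10.5 kcal/mol barrier in electronic energy above the separated molecules at M06-2X/6-311+G(d,p)//B3LYP-D3(BJ)/def2-SVP in the gas phase.

And what separates the two sides of the reaction? Between the reactants and the product stands a reaction energy that comes to -33.4 kcal/mol in electronic energy between the separate, relaxed molecules of the two sides at B3LYP-D3(BJ)/def2-SVP in the gas phase. The next single point brings a reaction energy that comes to -39.9 kcal/mol in electronic energy between the separate, relaxed molecules of the two sides at PBE0-D3(BJ)/def2-SVP//B3LYP-D3(BJ)/def2-SVP in the gas phase. The remaining one brings a reaction energy that comes to -37.3 kcal/mol in electronic energy between the separate, relaxed molecules of the two sides at M06-2X/6-311+G(d,p)//B3LYP-D3(BJ)/def2-SVP in the gas phase.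

How far does each barrier lie from the one at the geometry's own level? Taking the levels in the same order, from B3LYP-D3(BJ)/def2-SVP to PBE0-D3(BJ)/def2-SVP//B3LYP-D3(BJ)/def2-SVP the barrier, counted from the separated molecules, moves by 0.5 kcal/mol: the two values count as about the same; both barriers are in electronic energy in the gas phase. For the remaining level, from B3LYP-D3(BJ)/def2-SVP to M06-2X/6-311+G(d,p)//B3LYP-D3(BJ)/def2-SVP the barrier, counted from the separated molecules, rises by 4.4 kcal/mol; both barriers are in electronic energy in the gas phase.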